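How high is the barrier when one aromatic ring swings past another? Turn to the drawings and you can begin to judge. Here is molecule A: `c1ccccc1-[n:4]1/c(=N\N=C\c2ccc(C(F)(F)F)cc2)s[cH:1][c:7]1-[c:5]1[cH:3]cc(c[c:2]1[Cl:8])Cl` And here is molecule B: `c1[c:18](-[c:13]2[c:17]([nH:9]c(c2)-c2ccccc2)-[c:12]2[c:11]([Cl:10])ccc[cH:15]2)[cH:16]cnc1` Each shows the passage of two linked aromatic rings through a common plane. What is alike at the moving part? Both axes join a six-membered benzene ring, with a chlorine on a carbon beside the axis, to a carbon of a five-membered ring. The source of both energies and geometries is OrbMol v2 (a neural network potential). Now read the outer parts of each drawing. In molecule A a second chlorine sits on the benzene ring opposite C5, and a chain of carbon and nitrogen atoms runs from the five-membered ring to another benzene ring carrying a trifluoromethyl group. In molecule B the benzene ring holds its single chlorine, and the five-membered ring carries a phenyl group on the carbon bonded to N9, on the far side from C17. What sits beside each axis? Of the four atoms beside the axis of molecule A, C2 bears a chlorine, C3 bears a hydrogen, N4 bears an aryl ring and C1 bears a hydrogen. Around C12-C17 of molecule B, C15 bears a hydrogen, C11 bears a chlorine, N9 bears a hydrogen and C13 bears an aryl ring.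

Take molecule A first, and follow its benzene ring around C5-C7. Energies are gas-phase electronic energy, measured from the starting form. You face a climb of 12.8 kcal/mol to the saddle point for molecule A. A single starting conformer stands behind each barrier. At the saddle point C2 of molecule A faces C1 and C3 faces N4. The twist about C5-C7 of molecule A goes from about 90° in the form it leaves to 15° in the transition state and to about 80° in the form it reaches. At the saddle point, where C2 of molecule A meets C1, Cl8···H1 is down to 2.38 Å. The end of molecule A lies at 0.1 kcal/mol against the start, which counts as level.

And molecule B? You meet a saddle point 5.2 kcal/mol above the start for molecule B. Going through the plane brings C11 of molecule B past N9 and C15 past C13. In the form it leaves the angle between the two ring planes of molecule B is about 50°, at the saddle point 1°, in the form it reaches about 50°. At the transition state the dihedral angle C11-C12-C17-C13 of molecule B comes to -179°. Where C11 of molecule B passes N9, Cl10···H9 closes to 2.22 Å at the saddle. Where C15 of molecule B passes C13, H15···C18 closes to 2.28 Å in the transition structure. At the transition state the angle C15-C12-C17 of molecule B comes to 118°; it is 119° in the form it leaves and 119° in the form it reaches. The pyridine ring on C13 is joined through the carbon opposite its nitrogen. The group joined through C13-C18 of molecule B turns as well. The end of molecule B lies at 0.3 kcal/mol against the start, which counts as level. The potential was fitted to ωB97M-V/def2-TZVPD.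

How do the two compare? Molecule B passes over a barrier 7.6 kcal/mol lower than that of molecule A. Look again at the five-membered rings: that of molecule A holds sulfur and nitrogen, that of molecule B nitrogen alone. These are different molecules, so a gap in barrier need not come from the axis alone. One last word about the search behind these figures. A single way over the top was computed per molecule, and more may exist.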